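`C=CC[N:1]=[N+:4]=[N-:3].C[C:7]#[CH:6]>>C=CC[n:1]1[n:4][n:3][cH:6][c:7]1C`

`COc1ccc([N:1]=[N+:4]=[N-:3])cc1.C[C:7]#[CH:6]>>COc1ccc(-[n:1]2[n:4][n:3][cH:6][c:7]2C)cc1`

The pair shown is made of two reactions of a single class: from left to right as drawn, a 1,3-dipolar cycloaddition of an azide to an alkyne each time.

In both the allyl member and the 4-methoxyphenyl member, the left-hand side holds the same alkyne, propyne, whose triple bond joins C7, the carbon bearing the methyl group, to C6, the carbon bearing the hydrogen. Each azide on the left-hand side has the same chain of N1, N4 and N3, drawn with a positive formal charge on N4 and a negative one on N3. The right-hand side of each reaction is a single molecule, a triazole: a five-membered ring of N1, N4, N3, C6 and C7, drawn with no formal charges. Two new bonds stand there, N1-C7 and N3-C6, for both members alike. Gone are the C7-C6 triple bond and the two formal charges; C7-C6, N1-N4 and N4-N3 are ring bonds on the right-hand side. The one group that is changed is the substituent on N1. In the allyl member it is the allyl group, bonded through its methylene carbon; in the 4-methoxyphenyl member it is the 4-methoxyphenyl group, bonded through the benzene ring carbon opposite the methoxy group. On both sides of each reaction this group stands directly on N1, an atom whose bonds change, and on the right-hand side it is one bond away from the ring bond N1-C7.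

The structures of reactants and products were optimised once, in the gas phase, and both media use them; for both members the reaction energy is taken between the separate, relaxed molecules of the two sides, right-hand side less left-hand side; the four reaction energies are electronic energies, computed at B3LYP-D3(BJ)/def2-SVP; a difference of 1.0 kcal/mol or less is too close to call; above that, the lower reaction energy is the more negative or less positive one.

In the gas phase the allyl member shows a reaction energy of -75.1 kcal/mol, the 4-methoxyphenyl member one of -70.2 kcal/mol; the allyl member's reaction energy is the lower of the two, by 4.9 kcal/mol.

For the reaction energy in a conductor-like polarizable continuum model of toluene the calculation returns -76.2 kcal/mol for the allyl member and -71.3 kcal/mol for the 4-methoxyphenyl member; the difference comes to 4.9 kcal/mol, and the lower value belongs to the allyl member.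

The 4-methoxyphenyl member's reaction energy less the allyl member's equals the energy of an exchange on paper, in which the 4-methoxyphenyl member's reaction runs forwards and the allyl member's backwards.

As the medium changes, the allyl member's reaction energy shifts by -1.1 kcal/mol, the 4-methoxyphenyl member's by -1.1 kcal/mol: the difference stays at +4.9 kcal/mol, the same to the tenth.

For 420 pairs from 327 reactions of the class, 0.2 kcal/mol is the median size of a difference's change, 0.6 kcal/mol that of a reaction energy's shift; in eight pairs out of ten the change is 0.6 kcal/mol or less; 264 pairs can be ranked in the gas phase, and in the conductor-like model of toluene the ranking is unchanged in 237, reversed in none and lost, as too close, in 27; that count includes this pair.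

If the pair is a new one of this class, estimate the difference in the conductor-like model of toluene by the one in the gas phase; eight times out of ten the two lie within 0.6 kcal/mol; the lower member stays the lower in 237 of 264 pairs that can be ranked; single reaction energies are shifted at least twice as much, 0.6 kcal/mol against 0.2 kcal/mol in the median; the 0.6 kcal/mol reflects how the differences scatter, not how accurate the continuum model is.

The rule holds exactly here: the difference is the same to the tenth at both settings; the allyl member stays the lower member, in the gas phase and in the conductor-like model of toluene.

How often such an estimate holds was counted on some computed cases of the class; for further cases it may hold less often.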